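`C=[C:2]=[O:7].O=[C:8]=[CH:3]Cl`

Your bonds to watch are C3-C2, C8-O7, C3-C8 and C2-O7: where do they stand in `C=[C:2]=[O:7].O=[C:8]=[CH:3]Cl>>C=[C:2]1[O:7][C:8](=O)[C@H:3]1Cl`? The step drawn here, read from left to right, is a [2+2] cycloaddition of two ketenes to a 4-alkylidene beta-lactone (the diketene type). What do you have on the left? Two ketenes. In ketene itself, a methylene end is double-bonded to C2, and C2 is double-bonded to O7. In chloroketene, C8 carries a terminal oxygen by a double bond and is double-bonded to C3, which bears a hydrogen and a chlorine. What is new on the right? C3-C2 forms, and C8-O7 forms. What is gone? Two double bonds: C3-C8 drops to a single bond, and C2-O7 drops to a single bond. The product, `C=[C:2]1[O:7][C:8](=O)[C@H:3]1Cl`, holds a four-membered ring. In that ring, C2 carries a methylene end by an exocyclic double bond, C8 a carbonyl oxygen, and C3 a chlorine and a hydrogen, with C3 drawn as a stereocentre. The two levels differ in how the energy is computed, not in the structures: the geometries are those of B3LYP-D3(BJ)/def2-SVP; the comparison is of electronic energies in the gas phase; each reaction energy is taken between the separate, relaxed molecules of the two sides. For this step the calculation gives a reaction energy of -29.2 kcal/mol at M06-2X/def2-TZVP and of -30.6 kcal/mol at ωB97M-V/def2-TZVP: a shift of -1.4 kcal/mol. Among the 134 steps counted for this class, the median shift is -1.9 kcal/mol and eight of ten fall between -2.5 kcal/mol and -1.3 kcal/mol; this step is not among those counted; it lies inside that span. Given a further step of the class, the reaction energy at ωB97M-V/def2-TZVP is estimated as the one at M06-2X/def2-TZVP less 1.9 kcal/mol, give or take 0.6 kcal/mol, as far as that span reaches from the median; it is the shift's spread that the margin measures: how near either level comes to the true value is another matter. Applied to this step, the rule turns -29.2 kcal/mol into -31.1 kcal/mol (less 1.9 kcal/mol); the calculation at ωB97M-V/def2-TZVP has -30.6 kcal/mol; the two values lie 0.5 kcal/mol apart, inside the margin.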